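Start with the structures, and keep your eye on the groups around the reacting atoms: `FC(F)(F)/[C:3](=[CH:2]/[C:9](c1ncco1)=[O:6])[O:1][SiH3:4]>>FC(F)(F)[C:3](/[CH:2]=[C:9](/c1ncco1)[O:6][SiH3:4])=[O:1]`. What sits where on the left-hand side? C3 carries the trifluoromethyl group and O1, and O1 carries the silyl group through Si4. C9 carries the oxazole ring and the carbonyl oxygen O6. C2, with its one hydrogen, links C3 and C9.

As drawn, from left to right, this step is a 1,5-shift of a silyl group between the two oxygens of a silyl enol ether of a 1,3-dicarbonyl compound.

Which bonds must change? O6-Si4 forms and O1-Si4 breaks. In the drawing, C2-C3 drops to a single bond and O6-C9 drops to a single bond, while C9-C2 rises to a double bond and C3-O1 rises to a double bond.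

What would you forecast from this alone? The forecaster pictured silicon bound to both oxygens at once. The forecaster reasoned that the small silyl group and a chain holding both oxygens close should ease the shift. The forecaster argued that the trifluoromethyl group should weaken O1 as a donor to silicon and make its departure easier. For the far end of the step, the ketone next to the trifluoromethyl group should cost energy. The product's double bond should recover some energy by conjugating with the oxazole ring. That penalty should outweigh the gain and leave the step uphill.

So how high is the climb? Barriers are counted from the reactant at its lowest located minimum; unless something else is named they are given in electronic energy, in the gas phase, at ωB97M-V/def2-TZVP//B3LYP-D3(BJ)/def2-SVP. The calculation finds a 7.4 kcal/mol barrier in electronic energy above the reactant at its lowest located minimum at ωB97M-V/def2-TZVP//B3LYP-D3(BJ)/def2-SVP in the gas phase. On the height of this climb, the blind forecast of 17.0 kcal/mol for the barrier in electronic energy above the reactant at its lowest located minimum at ωB97M-V/def2-TZVP//B3LYP-D3(BJ)/def2-SVP in the gas phase lies 9.6 kcal/mol over the calculated value.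

Now you can walk through the kinds of energy, starting from that bare electronic figure. Next comes a 7.4 kcal/mol barrier in electronic energy with zero-point energy above the reactant at its lowest located minimum at ωB97M-V/def2-TZVP//B3LYP-D3(BJ)/def2-SVP in the gas phase. You then meet a 6.8 kcal/mol barrier in enthalpy above the reactant at its lowest located minimum at ωB97M-V/def2-TZVP//B3LYP-D3(BJ)/def2-SVP in the gas phase.

What is the free energy of activation? It is the height that enters a rate constant, the cost of reaching the saddle point once heat and entropy are counted in. The plain harmonic treatment gives an 8.5 kcal/mol barrier in free energy (harmonic, 1 atm) above the reactant at its lowest located minimum at ωB97M-V/def2-TZVP//B3LYP-D3(BJ)/def2-SVP in the gas phase. Change the treatment of the low modes and you read an 8.0 kcal/mol barrier in free energy (low modes after Grimme, 1 atm) above the reactant at its lowest located minimum at ωB97M-V/def2-TZVP//B3LYP-D3(BJ)/def2-SVP in the gas phase. And the standard state? The harmonic route shows an 8.5 kcal/mol barrier in free energy (harmonic, 1 M) above the reactant at its lowest located minimum at ωB97M-V/def2-TZVP//B3LYP-D3(BJ)/def2-SVP in the gas phase. The Grimme route shows an 8.0 kcal/mol barrier in free energy (low modes after Grimme, 1 M) above the reactant at its lowest located minimum at ωB97M-V/def2-TZVP//B3LYP-D3(BJ)/def2-SVP in the gas phase.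

What happens if you keep the geometries and change the method? With the saddle point and the minima on both sides kept as optimised at B3LYP-D3(BJ)/def2-SVP, the barrier in electronic energy above the reactant at its lowest located minimum in the gas phase comes to 7.3 kcal/mol at B3LYP-D3(BJ)/def2-SVP, 7.4 kcal/mol at M06-2X/6-31G(d), 5.8 kcal/mol at PBE0-D3(BJ)/def2-SVP, 9.1 kcal/mol at ωB97X-D/6-311+G(d,p) and 7.4 kcal/mol at ωB97M-V/def2-TZVP. Now take the shifts one method at a time. Set against B3LYP-D3(BJ)/def2-SVP, M06-2X/6-31G(d)//B3LYP-D3(BJ)/def2-SVP moves the barrier, counted from the reactant at its lowest located minimum, by 0.1 kcal/mol, which counts as about the same, both in electronic energy in the gas phase. Next, set against B3LYP-D3(BJ)/def2-SVP, PBE0-D3(BJ)/def2-SVP//B3LYP-D3(BJ)/def2-SVP lowers the barrier, counted from the reactant at its lowest located minimum, by 1.5 kcal/mol, both in electronic energy in the gas phase. Finally, set against B3LYP-D3(BJ)/def2-SVP, ωB97X-D/6-311+G(d,p)//B3LYP-D3(BJ)/def2-SVP raises the barrier, counted from the reactant at its lowest located minimum, by 1.8 kcal/mol, both in electronic energy in the gas phase.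

Where does the step lead? The path ends with a 1.8 kcal/mol reaction energy in electronic energy between the minima at the two ends of the path at ωB97M-V/def2-TZVP//B3LYP-D3(BJ)/def2-SVP in the gas phase. The calculation also has a 1.0 kcal/mol reaction energy in electronic energy between the minima at the two ends of the path at B3LYP-D3(BJ)/def2-SVP in the gas phase. You also find a 1.8 kcal/mol reaction energy in electronic energy between the separate, relaxed molecules of the two sides at ωB97M-V/def2-TZVP//B3LYP-D3(BJ)/def2-SVP in the gas phase. The blind forecast of 2.0 kcal/mol for the reaction energy in electronic energy between the separate, relaxed molecules of the two sides at ωB97M-V/def2-TZVP//B3LYP-D3(BJ)/def2-SVP in the gas phase lies 0.2 kcal/mol over the calculated value and counts as a hit.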